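I start where the forecaster started. It could see the structures and the bonds that change. It could see no number from the calculation, neither a length nor an energy.

Here is the step as drawn: `COC(=O)[N:5]=[N+:9]=[N-:1].CNC(=O)[CH:6]=[CH2:2]>>CNC(=O)[C@@H:6]1[N:5](C(=O)OC)[N:9]=[N:1][CH2:2]1`.

The step drawn here, read from left to right, is a 1,3-dipolar cycloaddition of an azide to an alkene.

Partner A is `COC(=O)[N:5]=[N+:9]=[N-:1]`, which bears N1, N5 and N9, and partner B is `[CH2:2]=[CH:6]C(=O)NC`, which bears C2 and C6.

I read the labels one at a time. N5 carries the ester group, and N1 is the open end of the azide. N9 sits in the middle, bonded to both. C6 carries the amide group, and C2 is the bare methylene end of the double bond. N5-C6 and N1-C2 form, so a ring of five atoms closes: N5, N9, N1, C2, C6. C6-C2 and N5-N9 drop to single bonds. Nothing breaks in the drawing.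

The forecaster reasoned that both partners were electron-poor. It concluded that the frontier orbitals would match only modestly and that the barrier would pay for it. The forecaster mistakenly thought the ester group would make N1 the more nucleophilic end of the dipole, but in an azide that end is the substituted nitrogen, N5. It thought the amide carbonyl would leave C2 as the electrophilic end. N1-C2 should therefore be the tighter of the two forming bonds at the transition state. The forecaster expected N5-C6 to stay stretched. It reasoned that N5 was deactivated and that C6 carried the amide group. The forecaster expected a moderate release of energy on ring closure. The transition state should then be central.

Now I go to the calculation. The path runs in one stage. The saddle point carries a single imaginary frequency of 320i cm-1. The reacting atoms form a ring of five atoms, and a carbonyl group is turned s-cis to the reacting double bond beside it.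

I take the bond at the ester-bearing nitrogen. Its target is N5-C6 measuring 1.47 Å at the product end of the path. Against that stands N5-C6 measuring 2.20 Å at the transition state. The forecast of 2.38 Å for N5-C6 turned out 0.18 Å too long.

The other new bond ends as N1-C2 measuring 1.47 Å at the product end of the path. The computed saddle point has N1-C2 measuring 2.10 Å at the transition state. The forecast of 2.05 Å for N1-C2 turned out 0.05 Å too short, which counts as a hit.

I want more than lengths. Bond orders are Wiberg bond orders in the IAO basis and charges are IAO charges, at B3LYP-D3(BJ)/def2-SVP. The new bonds stand at an N5-C6 bond order of 0.28 at the transition state and an N1-C2 bond order of 0.38. The bonds of the two partners show an N5-N9 bond order of 1.34, a C6-C2 bond order of 1.54 and an N9-N1 bond order of 2.14. I check the atoms of one new bond, each at both places. The azide end shows a charge of -0.30 e on N5 at the reactant end of the path and a charge of -0.23 e on N5 at the transition state. The alkene end shows a charge of -0.20 e on C6 at the reactant end of the path and a charge of -0.12 e on C6 at the transition state.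

How far along are the new bonds? N5-C6 has covered 29% of the way to its product bond order, and N1-C2 has covered 38% of the way to its product bond order. On average the two forming bonds stand at 33% of their change in bond order. Where does that put the transition state on the path? The blind forecast that the transition state would be central does not hold: the transition state is early.

Energies come last, and they need a common footing. Unless the sentence names something else, read every energy as electronic energy at ωB97M-V/def2-TZVP on geometries from B3LYP-D3(BJ)/def2-SVP in the gas phase and every barrier as measured from the complex of the two partners. I begin with the orbitals. The gap from the HOMO of partner A to the LUMO of partner B at B3LYP-D3(BJ)/def2-SVP, 7.2 eV, is larger than the gap from the HOMO of partner B to the LUMO of partner A at B3LYP-D3(BJ)/def2-SVP, 5.4 eV. What does it cost to bring the partners into shape? The electronic distortion energy of partner A at B3LYP-D3(BJ)/def2-SVP in the gas phase, 24.8 kcal/mol, is larger than that of partner B, 6.4 kcal/mol. Against that cost stands an electronic interaction energy of -22.2 kcal/mol between the two distorted partners at the transition state at B3LYP-D3(BJ)/def2-SVP in the gas phase. The 24.8 kcal/mol of electronic energy to distort partner A, the 6.4 kcal/mol of electronic energy to distort partner B and the electronic interaction energy of -22.2 kcal/mol between them add up to the barrier of 9.0 kcal/mol in electronic energy above the separated molecules at B3LYP-D3(BJ)/def2-SVP in the gas phase.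

Across the whole path I get a reaction energy of -27.1 kcal/mol between the minima at the two ends of the path, in electronic energy at ωB97M-V/def2-TZVP//B3LYP-D3(BJ)/def2-SVP in the gas phase.

One height remains. The step has a barrier that comes to 24.1 kcal/mol above the complex of the two partners, in electronic energy at ωB97M-V/def2-TZVP//B3LYP-D3(BJ)/def2-SVP in the gas phase. The blind forecast of 21.0 kcal/mol for the barrier in electronic energy above the complex of the two partners at ωB97M-V/def2-TZVP//B3LYP-D3(BJ)/def2-SVP in the gas phase turned out 3.1 kcal/mol too low.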